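Which bond of this four-membered ring gives way, and what does its rupture cost in energy? The case is `Br[C@H:5]1[CH2:7][C:8](c2ccccc2)=[N:9]1>>Br/[CH:5]=[N:9]\[C:8](c1ccccc1)=[CH2:7]`. As drawn, from left to right, this step is a four-electron ring opening of a 1-azetine.

The ring of the reactant holds C5, C7, C8 and N9. C5 carries the bromine and one hydrogen, C7 is a methylene carbon, and C8 bears the phenyl group and is doubly bonded to N9. In the open-chain product each of these atoms keeps its substituents. In what follows, by bond order is meant the Wiberg bond order in the IAO basis, by charge the IAO charge, at B3LYP-D3(BJ)/def2-SVP. One bond breaks, C7-C5, and no new connection forms. The other three changes are changes of order: C7-C8 rises to a double bond, N9-C5 rises to a double bond, and C8-N9 drops to a single bond.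

Three questions stay open from the drawing alone. How far has C7-C5 stretched at the saddle point? Do the three bonds that change order keep pace with it? And does charge gather on either carbon of the breaking bond?

The geometry comes first. The calculation places a C7-C5 distance of 1.55 Å at the reactant end of the path and a C7-C5 distance of 2.15 Å at the transition state. The breaking bond retains a bond order of 0.55 for C7-C5, and C7-C5 has covered 47% of the way to its product bond order. Beside it stand a bond order of 1.32 for C7-C8, a bond order of 1.43 for N9-C5 and a bond order of 1.41 for C8-N9. Where, then, does this structure lie between reactant and product? This is a central transition state. As for the course of the path, the path runs in one stage.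

Now the two carbons of the breaking bond. The methylene end appears as C7 with a charge of -0.29 e at the reactant end of the path and C7 with a charge of -0.33 e at the transition state. The carbon bearing bromine appears as C5 with a charge of -0.01 e at the reactant end of the path and C5 with a charge of -0.01 e at the transition state.

Energy is the remaining question. Energies are given in electronic energy at ωB97X-D/def2-SVP//B3LYP-D3(BJ)/def2-SVP in the gas phase, unless something else is named, and a barrier is counted from the minimum at the reactant end of the path. For this step the calculation gives a barrier in electronic energy above the minimum at the reactant end of the path at ωB97X-D/def2-SVP//B3LYP-D3(BJ)/def2-SVP in the gas phase that comes to 47.3 kcal/mol. Where does the step end? The path closes at the open-chain product, with a 0.6 kcal/mol reaction energy in electronic energy between the minima at the two ends of the path at ωB97X-D/def2-SVP//B3LYP-D3(BJ)/def2-SVP in the gas phase.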